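Two bonds have to be made in `Br[C:8]([CH:2]=[CH2:1])=[CH2:6].O=C[C:9](F)=[CH2:7]>>O=C[C@:9]1(F)[CH2:6][C:8](Br)=[CH:2][CH2:1][CH2:7]1`: C1-C7 and C6-C9. None has to be broken outright. As drawn, from left to right, this step is a Diels-Alder reaction. In the drawn structures, C1-C2, C8-C6 and C7-C9 each drop to a single bond, and C2-C8 rises to a double bond. Bromine stays on C8, while fluorine and the formyl group stay on C9, which ends up as a ring carbon bonded to both C6 and C7. The drawn product holds a ring of six carbons.

The saddle point and the minima on both sides were optimised at B3LYP-D3(BJ)/def2-SVP, in gas phase, and every other level named below is a single point on those geometries. At the saddle point the reacting atoms form a ring of six atoms; the transition state is exo, with formyl as the reference group, and s-cis. How high does this saddle point stand above the separated molecules? What does each further level give for that same saddle point, and what for the energy of the whole step? This discussion stays with this one case.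

Here the level is B3LYP-D3(BJ)/def2-SVP in the gas phase, energies are told in electronic energy and a barrier is measured from the separated molecules, save where something else is named. The optimised saddle point carries a barrier of 10.9 kcal/mol above the separated molecules, in electronic energy at B3LYP-D3(BJ)/def2-SVP in the gas phase. Keeping the basis set and changing the functional, a single point gives a barrier of 9.3 kcal/mol above the separated molecules, in electronic energy at PBE0-D3(BJ)/def2-SVP//B3LYP-D3(BJ)/def2-SVP in the gas phase. A third functional on that basis set returns a barrier of 15.5 kcal/mol above the separated molecules, in electronic energy at ωB97X-D/def2-SVP//B3LYP-D3(BJ)/def2-SVP in the gas phase. The remaining two levels share a functional and differ in basis set. One of them yields a barrier of 13.8 kcal/mol above the separated molecules, in electronic energy at M06-2X/6-31G(d)//B3LYP-D3(BJ)/def2-SVP in the gas phase. The other comes to a barrier of 16.9 kcal/mol above the separated molecules, in electronic energy at M06-2X/def2-TZVP//B3LYP-D3(BJ)/def2-SVP in the gas phase.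

Now the reaction energies, taken in the same sequence. The geometry's own level assigns the step a -48.5 kcal/mol reaction energy between the separate, relaxed molecules of the two sides, in electronic energy at B3LYP-D3(BJ)/def2-SVP in the gas phase. The next single point assigns it a -58.4 kcal/mol reaction energy between the separate, relaxed molecules of the two sides, in electronic energy at PBE0-D3(BJ)/def2-SVP//B3LYP-D3(BJ)/def2-SVP in the gas phase. The one after that gives a -56.0 kcal/mol reaction energy between the separate, relaxed molecules of the two sides, in electronic energy at ωB97X-D/def2-SVP//B3LYP-D3(BJ)/def2-SVP in the gas phase. The pair sharing a functional gives a -54.6 kcal/mol reaction energy between the separate, relaxed molecules of the two sides, in electronic energy at M06-2X/6-31G(d)//B3LYP-D3(BJ)/def2-SVP in the gas phase. Its second member gives a -48.7 kcal/mol reaction energy between the separate, relaxed molecules of the two sides, in electronic energy at M06-2X/def2-TZVP//B3LYP-D3(BJ)/def2-SVP in the gas phase.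

What separates each single-point barrier from the barrier at the geometry's own level? For the first of these levels, from B3LYP-D3(BJ)/def2-SVP to PBE0-D3(BJ)/def2-SVP//B3LYP-D3(BJ)/def2-SVP the barrier, counted from the separated molecules, falls by 1.6 kcal/mol; both barriers are in electronic energy in the gas phase. For the second, from B3LYP-D3(BJ)/def2-SVP to ωB97X-D/def2-SVP//B3LYP-D3(BJ)/def2-SVP the barrier, counted from the separated molecules, rises by 4.6 kcal/mol; both barriers are in electronic energy in the gas phase. For the third, from B3LYP-D3(BJ)/def2-SVP to M06-2X/6-31G(d)//B3LYP-D3(BJ)/def2-SVP the barrier, counted from the separated molecules, rises by 2.9 kcal/mol; both barriers are in electronic energy in the gas phase. For the fourth, from B3LYP-D3(BJ)/def2-SVP to M06-2X/def2-TZVP//B3LYP-D3(BJ)/def2-SVP the barrier, counted from the separated molecules, rises by 6.0 kcal/mol; both barriers are in electronic energy in the gas phase.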